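`C1COC(/[C:1](=[CH:5]\COC[CH:9]=[CH2:4])[CH:7]=[CH2:6])O1`

Start with what sits around the reacting carbons. C1 carries a five-membered ring with two oxygen atoms, attached through the ring carbon between those oxygens. C1 is double-bonded to C5 and single-bonded to C7, and C7 is double-bonded to the methylene end C6. C5 carries a chain of a methylene, an ether oxygen and a second methylene. That chain ends at C9, which is double-bonded to the methylene end C4.

The step as drawn is `C1COC(/[C:1](=[CH:5]\COC[CH:9]=[CH2:4])[CH:7]=[CH2:6])O1>>C1COC([C:1]2=[CH:7][CH2:6][CH2:4][C@H:9]3COC[C@H:5]32)O1`.

The step drawn here, read from left to right, is an intramolecular Diels-Alder reaction.

Two bonds form, C5-C9 and C6-C4. C1-C7 rises to a double bond, while C5-C1, C7-C6 and C9-C4 each drop to a single bond. The product as drawn has a six-membered carbon ring fused to a five-membered ring that holds the ether oxygen. The ring fusion at the transition state is cis.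

The forecaster reasoned that an unactivated terminal alkene would offer little polarization to ease the step, so it expected a barrier typical of a short tether. The forecaster reasoned that the tether would hold C5 and C9 close, so that C5-C9 should form ahead of C6-C4 within the same stage. It expected the transition state to sit midway between the two ends, because the step should be moderately exothermic and concerted. The forecaster also pictured one continuous stage through a single transition state, with no intermediate.

For the energies that follow, the level is B3LYP-D3(BJ)/def2-SVP in the gas phase and the energies are given in electronic energy, unless something else is named; a barrier is counted from the minimum at the reactant end of the path. Throughout, by bond order is meant the Wiberg bond order in the IAO basis.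

The two gaps to watch are C5-C9 and C6-C4. 24% into the stretch of the path in which the bonds change, the electronic energy at B3LYP-D3(BJ)/def2-SVP in the gas phase stands at 11.2 kcal/mol above the minimum at the reactant end of the path; C5-C9 is 2.50 Å long (bond order 0.10), C6-C4 is 2.62 Å long (0.11).

Where does the transition state lie? The transition state comes at 48% of the stretch of the path in which the bonds change. The blind forecast that the transition state would be central does not hold: judged by how far the bond changes have come, the transition state is early.

The climb to that point comes to a 15.2 kcal/mol barrier in electronic energy above the minimum at the reactant end of the path at B3LYP-D3(BJ)/def2-SVP in the gas phase. Beside it stands a 20.2 kcal/mol barrier in electronic energy above the minimum at the reactant end of the path at ωB97M-V/def2-TZVP//B3LYP-D3(BJ)/def2-SVP in the gas phase. On the height of the climb, the blind forecast of 23.0 kcal/mol for the barrier in electronic energy above the minimum at the reactant end of the path at B3LYP-D3(BJ)/def2-SVP in the gas phase came out 7.8 kcal/mol too high.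

Do the two new bonds change together or one after the other? At the transition state, C6-C4 and C5-C9 are about equally far along. C5-C9 reaches half of its change at 59% of the stretch of the path in which the bonds change, and C6-C4 reaches half of its change at 58% of that stretch. As to the sequence, the blind forecast that C5-C9 would change before C6-C4 along the path does not hold: along the path C6-C4 and C5-C9 change together. The forecast that the path would run in one stage holds: the path runs in one stage.

Back to the gaps at C5-C9 and C6-C4. 96% into the stretch of the path in which the bonds change, the electronic energy at B3LYP-D3(BJ)/def2-SVP in the gas phase stands at 26.1 kcal/mol below the minimum at the reactant end of the path; C5-C9 is 1.72 Å long (bond order 0.89), C6-C4 is 1.72 Å long (0.94). The point at 96% of that stretch is not the path's end: its energy stands 14.5 kcal/mol above the minimum at the product end of the path. The calculation gives a reaction energy of -40.6 kcal/mol in electronic energy between the minima at the two ends of the path at B3LYP-D3(BJ)/def2-SVP in the gas phase.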